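`CC(C)(C)/[CH:6]=[CH:3]/[CH2:2][SiH:4](C)C>>CC(C)(C)[C@H:6]([SiH:4](C)C)[CH:3]=[CH2:2]`

`COC/[CH:6]=[CH:3]/[CH2:2][SiH:4](C)C>>COC[C@H:6]([CH:3]=[CH2:2])[SiH:4](C)C`

The pair shown is made of two reactions of a single class: from left to right as drawn, a 1,3-silyl shift of an allylsilane each time.

The tert-butyl member and the methoxymethyl member share one working part. On the left-hand side of each stands a three-carbon chain, C2, C3 and C6, with a double bond between C3 and C6 and a dimethylsilyl group attached to C2 through its silicon, Si4. On the right-hand side of each, that same silyl group is attached to C6, and C2 is a methylene end. Bond by bond, Si4-C6 forms and Si4-C2 breaks. C2-C3 rises to a double bond, and C3-C6 drops to a single bond.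

The one group that is changed sits on C6. The tert-butyl member carries a tert-butyl group there, joined through a carbon that bears three methyl groups. The methoxymethyl member carries a methoxymethyl group there, with one methylene carbon between C6 and the oxygen. On the left-hand side, this group stands directly on an atom whose bonds change, at the end of the chain opposite the silicon. On the right-hand side it is still on C6, now sharing that carbon with Si4 and with the vinyl unit of C3 and C2.

Two reaction energies within 1.0 kcal/mol of each other are too close to call; otherwise the more negative one is named as the lower; the four reaction energies are electronic energies, computed for the gas phase; at neither level is a structure relaxed again: reactants and products stand as optimised at B3LYP-D3(BJ)/def2-SVP; one definition serves both members: right-hand side less left-hand side, taken between the reactant and the product, each at its lowest located minimum.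

The tert-butyl member has a reaction energy of 4.2 kcal/mol at B3LYP-D3(BJ)/def2-SVP, the methoxymethyl member one of 0.1 kcal/mol; the two differ by 4.1 kcal/mol, with the methoxymethyl member the lower.

For the reaction energy at B3LYP-D3(BJ)/def2-TZVP the calculation returns 4.5 kcal/mol for the tert-butyl member and 1.5 kcal/mol for the methoxymethyl member: the methoxymethyl member is lower in reaction energy by 3.0 kcal/mol.

On paper, the methoxymethyl member's reaction forwards and the tert-butyl member's backwards add up to an exchange, whose energy is the methoxymethyl member's reaction energy less the tert-butyl member's.

As the level changes, the tert-butyl member's reaction energy shifts by +0.3 kcal/mol, the methoxymethyl member's by +1.4 kcal/mol; with its sign, the difference is -4.1 kcal/mol before and -3.0 kcal/mol after the change, 1.1 kcal/mol apart.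

From 186 reactions of this class 245 pairs were formed and counted: 0.4 kcal/mol is the median size of a difference's change, 0.5 kcal/mol that of a reaction energy's shift; in eight pairs out of ten the change is 0.8 kcal/mol or less; for the 137 pairs that can be ranked at B3LYP-D3(BJ)/def2-SVP, the ranking at B3LYP-D3(BJ)/def2-TZVP is the same in 110, reversed in none and too close to call in 27; this pair was itself counted.

For a pair of the class that was not counted, estimate the difference at B3LYP-D3(BJ)/def2-TZVP by the one at B3LYP-D3(BJ)/def2-SVP; eight times out of ten the two lie within 0.8 kcal/mol; the ranking is kept in 110 of 137 ranked pairs; one reaction energy alone shifts by 0.5 kcal/mol in the median, more than the 0.4 kcal/mol of a difference but short of double; whether either level is right in itself, these counts do not say.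

The rule, applied to this pair, misses by 1.1 kcal/mol, outside the 0.8 kcal/mol allowed; the ranking is the same both times: the methoxymethyl member lies lower at B3LYP-D3(BJ)/def2-SVP and at B3LYP-D3(BJ)/def2-TZVP.

How often such an estimate holds was counted on some computed cases of the class; for further cases it may hold less often.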